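`C[C:3](=[CH2:9])[CH-:2][N+:4](C1CCC1)=[CH2:6]>>C[C:3]1=[CH:2][N:4](C2CCC2)[CH2:6][CH2:9]1`

`C[C:3](=[CH2:9])[CH-:2][N+:4](c1ccc(C#N)cc1)=[CH2:6]>>C[C:3]1=[CH:2][N:4](c2ccc(C#N)cc2)[CH2:6][CH2:9]1`

Read from left to right, both reactions drawn here are of one class: each is a 1,5-electrocyclisation of a C-vinyl azomethine ylide.

Both reactions run on the same chain of five atoms: C9, C3, C2, N4, C6. C9 is a methylene end, double-bonded to C3, and C3 also carries a methyl group. C3 is joined to C2, which bears one hydrogen and the formal negative charge. C2 is joined to N4, which bears the formal positive charge and is double-bonded to C6, the other methylene end. In each reaction the two ends of the chain meet: C6-C9 forms, and no bond breaks. C3-C9 drops to a single bond, and so does N4-C6, while C2-C3 rises to a double bond. Each product is a neutral five-membered ring of N4 and four carbons, with its double bond between C2 and C3.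

The one change is the group on N4. In the cyclobutyl member it is a saturated ring of four carbons; in the 4-cyanophenyl member it is a benzene ring with a cyano group at the position opposite N4. Each is attached through one ring carbon. That places the group on the atom next to C6, one end of the new bond, and its own bond to N4 stays as drawn in both products.

Either member's barrier starts from the reactant at its lowest located minimum; the level and the medium stay the same throughout: B3LYP-D3(BJ)/def2-SVP, in the gas phase; no lower barrier is named where the two lie within 1.0 kcal/mol; both kinds of energy rest on the geometries computed at B3LYP-D3(BJ)/def2-SVP, and the harmonic frequencies are computed there too; to get the zero-point-corrected energy, the harmonic vibrations' zero-point energy is added to the electronic energy.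

In electronic energy the barrier is 10.1 kcal/mol for the cyclobutyl member and 7.4 kcal/mol for the 4-cyanophenyl member; between the two lies a gap of 2.7 kcal/mol, the 4-cyanophenyl member being the lower.

In the zero-point-corrected energy one finds a barrier of 9.8 kcal/mol for the cyclobutyl member and of 7.3 kcal/mol for the 4-cyanophenyl member; between the two lies a gap of 2.5 kcal/mol, the 4-cyanophenyl member being the lower.

Between electronic energy and the zero-point-corrected energy the two barriers move by -0.3 kcal/mol (the cyclobutyl member) and -0.1 kcal/mol (the 4-cyanophenyl member): the gap (the 4-cyanophenyl member's barrier less the cyclobutyl member's) goes from -2.7 kcal/mol to -2.5 kcal/mol and so moves by 0.2 kcal/mol.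

Across 123 counted pairs of 79 reactions in this class, a barrier's move has a median size of 0.2 kcal/mol, a gap's move one of 0.1 kcal/mol, and eight of ten gaps move by no more than 0.3 kcal/mol; of the 61 pairs whose gap is called in electronic energy, the order is kept in the zero-point-corrected energy by 61, turned round by none and too close to call for none; the count holds this pair too.

Should a further pair of this class come up, the gap in electronic energy stands for the gap in the zero-point-corrected energy, give or take 0.3 kcal/mol in eight cases of ten; a barrier by itself moves by 0.2 kcal/mol in the median, at least twice as far as a gap (0.1 kcal/mol); none of these numbers says how accurate the harmonic treatment is.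

The gap of this pair moves by 0.2 kcal/mol, which lies within the 0.3 kcal/mol of eight in ten; the order of the two holds, with the 4-cyanophenyl member the lower in electronic energy as in the zero-point-corrected energy.

How often such an estimate holds was counted on some computed cases of the class; for further cases it may hold less often.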